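Start with what the forecaster could see: two structures, the bonds that change, the level and the medium. What could it not see? Any number from the calculation. You start from the same place, so here is the step as drawn: `C[N:6]=[N+:2]=[N-:9].CC(=O)N[C:3](C)=[CH2:1]>>CC(=O)N[C@:3]1(C)[N:9]=[N:2][N:6](C)[CH2:1]1`. The step drawn here, read from left to right, is a 1,3-dipolar cycloaddition of an azide to an alkene. Partner A is `C[N:6]=[N+:2]=[N-:9]`, which bears N2, N6 and N9, and partner B is `[CH2:1]=[C:3](C)NC(C)=O`, which bears C1 and C3.

Read the drawing with me. N6 carries a methyl group and N9 is the terminal nitrogen. C1 is the bare methylene end of the double bond, and C3 carries a methyl group and the acetamido nitrogen. Two bonds must form, N6-C1 and N9-C3, and C1-C3 and N6-N2 each drop to a single bond. The product holds a ring of five atoms.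

What would you reason from that alone? The forecaster reasoned that the acetamido nitrogen pushes density onto C1. It thought that C1 is the nucleophilic end of the alkene and C3 the electrophilic end. The forecaster mistook N6 for the electrophilic end of the azide, which is in fact the terminal N9, and so reasoned that C1 should pair with N6.

How high should the barrier be? The forecaster argued that the nitrogen on the alkene should lower the barrier somewhat. The fully substituted C3 should raise it again. The forecaster judged that these two effects would settle the height.

And the geometry? The forecaster expected N6-C1 to be the shorter bond at the transition state. N9-C3 should be the longer one, ending on the electron-poorer and fully substituted C3. Both forming bonds should still be long compared with their final single-bond lengths, and the double bond should keep much of its character. The forecaster concluded that the transition state would sit at a central position on the path.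

Now turn to the calculation, and take the energy to begin with. What follows is electronic energy at ωB97M-V/def2-TZVP on geometries from B3LYP-D3(BJ)/def2-SVP in the gas phase, with each barrier counted from the complex of the two partners, wherever nothing else is named. So how high is the climb? The calculation gives a 25.8 kcal/mol barrier at ωB97M-V/def2-TZVP//B3LYP-D3(BJ)/def2-SVP in the gas phase, in electronic energy, above the complex of the two partners. The blind forecast of 24.0 kcal/mol for the barrier in electronic energy above the complex of the two partners at ωB97M-V/def2-TZVP//B3LYP-D3(BJ)/def2-SVP in the gas phase came out 1.8 kcal/mol too low, which counts as a hit. For the whole step you then have a reaction energy of -26.4 kcal/mol at ωB97M-V/def2-TZVP//B3LYP-D3(BJ)/def2-SVP in the gas phase, in electronic energy, between the minima at the two ends of the path.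

What does the path look like? The path runs in one stage, and its saddle point carries a single imaginary frequency of 453i cm-1.

Now go to the bonds that are forming. The optimised saddle point has N6-C1 measuring 2.09 Å at the transition state. The forecast of 2.10 Å for N6-C1 came out 0.01 Å too long, which counts as a hit. Its companion bond shows N9-C3 measuring 2.22 Å. The forecast of 2.40 Å for N9-C3 came out 0.18 Å too long. For scale, set beside these N6-C1 measuring 1.46 Å at the product end of the path and N9-C3 measuring 1.50 Å.

How far along the path does that put the saddle point? Lengths alone leave you guessing, so you need bond orders. The charges are IAO charges and the bond orders are of Wiberg's kind, in the IAO basis, at B3LYP-D3(BJ)/def2-SVP. At the saddle point you read a bond order of 0.37 for N6-C1 at the transition state and a bond order of 0.31 for N9-C3. The bonds of the old framework stand at a bond order of 1.42 for N6-N2, a bond order of 1.48 for C1-C3 and a bond order of 2.09 for N2-N9. In terms of progress, N6-C1 has made 38% of its change in bond order, and N9-C3 has made 32% of its change in bond order. On average the two forming bonds stand at 35% of their change in bond order. The blind forecast that the transition state would be central does not hold: the transition state is early.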